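`N#C[C:4]1=[CH:9]C[CH:8]=[CH:2]1.N#C[CH:7]=[CH2:6]`

The bonds change within a ring of six reacting atoms at the saddle point: C4, C2, C8, C6, C7 and C9. Four of them belong to the diene `N#C[C:4]1=[CH:9]C[CH:8]=[CH:2]1`, a five-membered carbocycle whose cyano group stands on C4; the labelled form is `N#C[C:4]1=[CH:9]C[CH:8]=[CH:2]1`. The other two, C6 and C7, are the alkene carbons of `C=CC#N`, written with labels as `N#C[CH:7]=[CH2:6]`, where C7 bears the cyano group and C6 is the methylene end. Two bonds form: C9-C7 closes as a new bond at the diene end next to C4, and C8-C6 closes as a new bond at the other diene end. Inside the diene, C9-C4 drops to a single bond, C2-C8 drops to a single bond, and C4-C2 rises to a double bond. In the alkene, C7-C6 drops to a single bond. The outcome is the bicyclic dinitrile `N#CC1=C[C@@H]2C[C@H](C#N)[C@H]1C2`, and the approach that was located is the endo one. The saddle point and the minima on both sides were optimised at B3LYP-D3(BJ)/def2-SVP in the gas phase, and each of the two remaining levels is a single point on those structures.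

How high is the barrier of this step at the level of the geometries, and what does each of the two remaining levels make of it? A convention comes ahead of the energies: unless something else is named, an energy here is an electronic energy at B3LYP-D3(BJ)/def2-SVP in the gas phase, and a barrier is counted from the separated molecules. For the approach of the two molecules to the saddle point, with the saddle point and the minima on both sides kept as optimised at B3LYP-D3(BJ)/def2-SVP, the barrier in electronic energy above the separated molecules in the gas phase comes to 11.3 kcal/mol at B3LYP-D3(BJ)/def2-SVP, 8.8 kcal/mol at PBE0-D3(BJ)/def2-SVP and 16.8 kcal/mol at ωB97M-V/def2-TZVP.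

What is the energy of the product side against the two reactants? The optimisation level yields a reaction energy in electronic energy between the separate, relaxed molecules of the two sides at B3LYP-D3(BJ)/def2-SVP in the gas phase that comes to -28.1 kcal/mol. The second level in the series has a reaction energy in electronic energy between the separate, relaxed molecules of the two sides at PBE0-D3(BJ)/def2-SVP//B3LYP-D3(BJ)/def2-SVP in the gas phase that comes to -38.1 kcal/mol. The third level has a reaction energy in electronic energy between the separate, relaxed molecules of the two sides at ωB97M-V/def2-TZVP//B3LYP-D3(BJ)/def2-SVP in the gas phase that comes to -30.4 kcal/mol.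

There remain the shifts of the barrier against the geometry's own level, taken in the same order. For the second level, going from B3LYP-D3(BJ)/def2-SVP to PBE0-D3(BJ)/def2-SVP//B3LYP-D3(BJ)/def2-SVP, in electronic energy in the gas phase, lowers the barrier, counted from the separated molecules, by 2.5 kcal/mol. For the third, going from B3LYP-D3(BJ)/def2-SVP to ωB97M-V/def2-TZVP//B3LYP-D3(BJ)/def2-SVP, in electronic energy in the gas phase, raises the barrier, counted from the separated molecules, by 5.5 kcal/mol.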